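The question: what barrier does the step `CCOC(=O)[C:5]1=[CH:7][C@@H:9](C)[C:4](=[O:1])[CH2:6]1>>CCOC(=O)[C:5](/[CH:7]=[CH:9]/C)=[CH2:6].[C-:4]#[O+:1]` face, and what does its saddle point look like?

On seeing the structures, the forecaster reasoned that C4 would leave with O1 as carbon monoxide in one motion. The drawn ring has five atoms: C4, C6, C5, C7 and C9. C5 bears the ester group, C9 bears the methyl group, and C6 is a methylene end joined to C4 and C5. On the right-hand side C9-C4 and C6-C4 are gone, C7-C5 drops to a single bond, and C9-C7 and C5-C6 rise to double bonds, which gives a diene that carries the ester group on C5.

The forecaster reasoned that breaking C6-C4 and C9-C4 would be repaid by a new pi bond and the very strong triple bond of carbon monoxide. It thought that much of this return would be felt only late on the path, and it judged the step to be a hard one. The ester group should help a little, since the new diene would be conjugated with it. The methyl group on C9 should let that carbon carry developing radical or cationic character. The forecaster expected C9-C4 to be the longer of the two breaking bonds at the saddle point. Both bonds should be stretched yet unbroken there. C4 should still bridge C6 and C9, and that would put the saddle point in the middle of the path.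

Now the calculation. The step drawn here, read from left to right, is a cheletropic loss of carbon monoxide from a cyclic ketone to a diene. The path runs in one stage, and its vibrational signature is a single imaginary frequency of 482i cm-1.

The lengths come first. The ring holds the carbonyl carbon with a C9-C4 distance of 1.54 Å at the reactant end of the path and a C6-C4 distance of 1.53 Å. On the side of the methyl group, the optimised structure has a C9-C4 distance of 2.25 Å at the transition state. The forecast of 2.24 Å for C9-C4 came out 0.01 Å too short, which counts as a hit. The methylene side comes with a C6-C4 distance of 2.02 Å. The forecast of 2.08 Å for C6-C4 came out 0.06 Å too long, which counts as a hit.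

Bond orders are Wiberg bond orders in the IAO basis and charges are IAO charges, at B3LYP-D3(BJ)/def2-SVP. The two breaking bonds show C9-C4 with a bond order of 0.33 at the transition state and C6-C4 with a bond order of 0.47. The carbon chain of the coming diene shows C9-C7 with a bond order of 1.46, C5-C6 with a bond order of 1.34 and C7-C5 with a bond order of 1.35. The leaving carbonyl group has C4-O1 with a bond order of 2.26.

The charges on the three carbons that lose a bond can be read in pairs. The carbonyl carbon carries 0.39 e on C4 at the reactant end of the path and 0.21 e on C4 at the transition state. The methyl-bearing carbon has -0.15 e on C9 at the reactant end of the path and -0.11 e on C9 at the transition state. The methylene end has -0.30 e on C6 at the reactant end of the path and -0.25 e on C6 at the transition state.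

The motion along the path divides between the two bonds: C9-C4 makes up 28% of the stretching of the two breaking bonds in the imaginary mode, and C6-C4 makes up 72% of the stretching of the two breaking bonds in the imaginary mode. In terms of bond order, C9-C4 stands at 66% of its change in bond order at the transition state, and C6-C4 stands at 52% of its change in bond order. On average the two breaking bonds stand at 59% of their change in bond order. The blind forecast that the transition state would be central holds: this is a central transition state.

That leaves the energies. Unless something else is named, an energy here is an electronic energy at ωB97M-V/def2-TZVP on geometries from B3LYP-D3(BJ)/def2-SVP in the gas phase, and a barrier is counted from the reactant at its lowest located minimum. Between the two sides of the step the calculation sets a reaction energy of 26.1 kcal/mol in electronic energy between the separate, relaxed molecules of the two sides at ωB97M-V/def2-TZVP//B3LYP-D3(BJ)/def2-SVP in the gas phase.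

Two continuum media give a view of the surroundings. Going from the gas phase to the SMD (solvation model based on density) continuum model of toluene at B3LYP-D3(BJ)/def2-SVP, in electronic energy, raises the barrier, counted from the reactant at its lowest located minimum, by 2.7 kcal/mol. Going from the gas phase to the SMD (solvation model based on density) continuum model of acetonitrile at B3LYP-D3(BJ)/def2-SVP, in electronic energy, raises the barrier, counted from the reactant at its lowest located minimum, by 3.5 kcal/mol.

The height of the step itself remains, functional by functional. The barrier in electronic energy above the reactant at its lowest located minimum in the gas phase, always with the saddle point and the minima on both sides as optimised at B3LYP-D3(BJ)/def2-SVP, comes to 49.8 kcal/mol at B3LYP-D3(BJ)/def2-SVP, 51.5 kcal/mol at M06-2X/6-31G(d), 55.1 kcal/mol at ωB97X-D/6-311+G(d,p), 58.4 kcal/mol at ωB97X-D/def2-SVP and 52.6 kcal/mol at ωB97M-V/def2-TZVP. The blind forecast of 48.0 kcal/mol for the barrier in electronic energy above the reactant at its lowest located minimum at ωB97M-V/def2-TZVP//B3LYP-D3(BJ)/def2-SVP in the gas phase came out 4.6 kcal/mol too low.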